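On seeing the structures, the forecaster thought first about what kind of step this is. What is drawn is `O=C(c1cc(C)n(n1)Cc1c2c(c[c:9]([C:1](=[CH2:2])C)c1)sc(N1CC=CCC1)n2)O.C[N:5](C)[CH2:4]>>n1n(Cc2c3c(sc(n3)N3CCC=CC3)c[c:9]([C:1]([CH2:2][CH2:4][N:5](C)C)C)c2)c(C)cc1C(=O)O`. The change drawn is an addition of a carbon radical at the unsubstituted end of a vinyl arene. What can be read off at once? C4 is the radical carbon and carries N5. C2 is the methylene carbon of the isopropenyl group, and C1 bears that group's methyl and is joined to the ring carbon C9. The new bond is C2-C4, and C2-C1 falls to a single bond. Two things have to be known: how high the barrier stands, and how long C2-C4 is at the saddle point.

The forecaster reasoned that the unpaired electron would land on C1. It judged that centre to be tertiary and benzylic, so it expected the step to be exothermic. The forecaster argued that the nitrogen lone pair would make the attacking radical nucleophilic and somewhat stabilised. It expected polar assistance to play a minor part. The forecaster thought that attack at C2 would meet no serious resistance. The forecaster concluded that the driving force would offset the stabilisation of the incoming radical. The forecaster reasoned that joining two species would add a cost in translational and rotational entropy, and that this cost would belong in a free energy barrier counted from separated molecules. The forecaster reasoned that an exothermic step should have an early transition state. It expected the forming C2-C4 bond to be long there, with C2 only beginning to pyramidalise.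

What does the calculation have to say to all this? For everything that comes next, gas-phase free energy (low modes treated after Grimme, 1 atm and 298 K) is meant, measured from the isolated molecules. Both geometries and energies come from OrbMol v2, which is a neural network potential.

How high, then, is the step? The calculation arrives at a barrier that comes to 17.0 kcal/mol. The blind guess of 14.0 kcal/mol for the barrier proved 3.0 kcal/mol too low. The barrier rests on one starting conformer.

What of the balance between the two sides? The step as drawn has a reaction energy that comes to -11.6 kcal/mol between the isolated, relaxed molecules of the two sides.

Now the geometry, bond by bond. For the drawn double bond the calculation finds C2-C1 of length 1.33 Å at the path's start, then a C2-C1 distance of 1.36 Å in the transition state, then a C2-C1 distance of 1.50 Å at the product end of the path. What about the bond from C1 to the ring? The optimised structures have a C1-C9 separation of 1.49 Å at the reactant end of the path, then a C1-C9 distance of 1.47 Å at the transition state, then a C1-C9 distance of 1.41 Å at the path's product end. And the bond from the radical carbon to its nitrogen? Here the calculation records an N5-C4 distance of 1.37 Å at the reactant end, then an N5-C4 distance of 1.38 Å at the saddle, then an N5-C4 distance of 1.45 Å in the path's last minimum.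

What remains is the new bond. It comes out with C2-C4 measuring 1.55 Å at the end of the path. And at the saddle point? The optimised structure has a C2-C4 distance of 2.34 Å at the transition state. The forecast of 2.34 Å for C2-C4 proved right to the printed digit. The potential approximates ωB97M-V/def2-TZVPD. To match DFT on like steps, the energy of the separated reactants was raised by four tenths of a kcal/mol.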